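Notes to self on the nitrile oxide addition. What the forecaster could see: the two drawn reactants, the drawn product, the list of bonds that change, and the level and medium of the question. What it could not see: any energy, any length, any bond order from the calculation.

The reaction as drawn is `FC(F)(F)[C:6]#[N+:2][O-:1].O=C1CCC[CH:9]=[C:3]1Cl>>O=C1CCC[C@@H:9]2[C:6](C(F)(F)F)=[N:2][O:1][C@:3]12Cl`. For names, partner A is `[O-:1][N+:2]#[C:6]C(F)(F)F`, which bears O1, N2 and C6, and partner B is `O=C1CCC[CH:9]=[C:3]1Cl`, which bears C3 and C9. Reading the drawing: partner A is a linear three-atom unit with a formal negative charge on O1 and a formal positive charge on N2, and C6 carries the trifluoromethyl group. Partner B is a six-membered ring ketone whose ring double bond is C9-C3. C3 sits next to the carbonyl carbon and carries the chlorine. C9 carries a hydrogen. Two new bonds are needed. C6-C9 forms, and O1-C3 forms. The product `O=C1CCC[C@@H]2C(C(F)(F)F)=NO[C@]12Cl` therefore has a new five-membered ring fused onto the six-membered one. At the saddle point the reacting atoms form a ring of five atoms.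

Now the forecast, retold briefly. The forecaster reasoned that the trifluoromethyl group pulls electron density out of the dipole. It reasoned that the alkene should be electron-poor too, since it is conjugated to the carbonyl group and bears chlorine. With both sides poor in electrons, the forecaster expected a mediocre frontier orbital match and a barrier somewhat above that of the same dipole type adding to a simple alkene. The cost of bringing two molecules together was expected to push the free-energy barrier up further. On the geometry, the forecaster judged C9 to be the more electrophilic end of the double bond, so the carbon end of the dipole should make the closer contact there. The contact of oxygen with C3 was expected to be the longer one, and the forecaster thought that the chlorine and the carbonyl group at C3 would hold that contact back. On the position of the saddle point, the forecaster argued that the new bonds would still be away from their final lengths while the alkene pi bond would be only partly broken, and it guessed a central transition state.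

On to the calculation, geometry to begin with. For the carbon-carbon contact the optimised saddle point has a C6-C9 distance of 2.10 Å at the transition state, against a C6-C9 distance of 1.51 Å at the product end of the path. The blind forecast of 2.15 Å for C6-C9 at the transition state came out 0.05 Å too long, which counts as a hit. The oxygen contact comes out as an O1-C3 distance of 2.56 Å, and the finished bond is an O1-C3 distance of 1.42 Å at the product end of the path. On that second length, the blind forecast of 2.45 Å for O1-C3 at the transition state came out 0.11 Å too short, which counts as a hit.

Next question: how far have the bonds come at the saddle point? A convention for my own later reading: bond orders are Wiberg bond orders in the IAO basis and charges are IAO charges, at B3LYP-D3(BJ)/def2-SVP. By that measure the bond order of C6-C9 at the transition state, 0.34, is larger than that of O1-C3, 0.15. Expressed as progress, C6-C9 has made 35% of its change in bond order at the transition state, and O1-C3 has made 15% of its change in bond order. The bonds inside the two partners can be checked as well: the old double bond of partner B shows a bond order of 1.51 for C9-C3, and within partner A there is a bond order of 2.04 for C6-N2. On average the two forming bonds stand at 25% of their change in bond order. Where the saddle point lies on the path: the blind forecast that the transition state would be central does not hold: the saddle point is early.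

A side note on the orbitals, which I want on hand: the gap from the HOMO of partner B to the LUMO of partner A at B3LYP-D3(BJ)/def2-SVP, 6.1 eV, is smaller than the gap from the HOMO of partner A to the LUMO of partner B at B3LYP-D3(BJ)/def2-SVP, 6.5 eV.

Finally the energies. Convention for all of them: what follows is free energy (low modes after Grimme, 1 M) at ωB97M-V/def2-TZVP on geometries from B3LYP-D3(BJ)/def2-SVP in the gas phase wherever nothing else is named, with each barrier counted from the separated molecules. The product side is reached with a reaction energy in free energy (low modes after Grimme, 1 M) between the separate, relaxed molecules of the two sides at ωB97M-V/def2-TZVP//B3LYP-D3(BJ)/def2-SVP in the gas phase that comes to -33.9 kcal/mol. The choice of functional and basis set matters for the climb, and I keep the whole row: keeping the structures of the saddle point and of the minima on both sides as B3LYP-D3(BJ)/def2-SVP gave them, the barrier in free energy (low modes after Grimme, 1 M) above the separated molecules in the gas phase is 19.7 kcal/mol at B3LYP-D3(BJ)/def2-SVP, 27.0 kcal/mol at B3LYP/6-31G(d), 18.7 kcal/mol at B3LYP-D3(BJ)/6-31G(d), 23.7 kcal/mol at B3LYP-D3(BJ)/def2-TZVP and 25.8 kcal/mol at ωB97M-V/def2-TZVP. As to the height of the climb, the blind forecast of 24.0 kcal/mol for the barrier in free energy (low modes after Grimme, 1 M) above the separated molecules at ωB97M-V/def2-TZVP//B3LYP-D3(BJ)/def2-SVP in the gas phase came out 1.8 kcal/mol too low, which counts as a hit.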